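The forecaster saw the structures, the bonds that change, the level, the medium and the question asked; it saw no number from the calculation. What lay before it was this reaction: `c1(OC)c2O[C@H]([c:6]3ccc[c:2](OC)[cH:8]3)CC(=O)c2c(cc1O[C@@H]1O[C@@H]([C@@H](O)[C@@H]([C@H]1O)O)C(=O)OC)O.[C:3](F)(F)F>>C1[C:2]([C@H:8]([C:6](=CC=1)[C@H]1Oc2c(OC)c(O[C@@H]3O[C@@H]([C@H]([C@H](O)[C@H]3O)O)C(OC)=O)cc(c2C(=O)C1)O)[C:3](F)(F)F)OC`. The drawing shows an attack of a small carbon radical at a ring carbon of a six-membered aromatic ring.

The substrate holds a fused ring system, a six-membered ring with three hydroxyl groups and a methyl ester, and a pendant benzene ring on the heterocycle. In that pendant ring C8 bears hydrogen and stands between C2, which carries the methoxy group, and C6, which joins the ring to the heterocycle. In the product C3, the carbon of the trifluoromethyl group, is bonded to C8. C8-C3 is the one new bond, and nothing breaks as drawn. C2-C8 and C6-C8 each drop to a single bond, and the product as drawn has its unpaired electron on C2.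

The forecaster reasoned that the trifluoromethyl radical was strongly electrophilic and should pair well with an electron-rich ring. It reasoned that the methoxy group ortho to C8 would raise the electron density at that carbon. The forecaster expected the spin of the adduct to spread over a pentadienyl system that included C2, where the oxygen should add stabilisation. It also expected mild donation from the alkyl-type group at C6. The forecaster argued that entropy should dominate the free energy barrier, because two species would become one at a standard state of one atmosphere. It assumed that new soft modes would partly offset that loss. The forecaster inferred an early transition state from the strongly exergonic step it expected, and it pictured C8-C3 as a long forming bond.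

For what comes next, counting starts at the isolated molecules, in gas-phase free energy (low modes after Grimme, 298 K, 1 atm). The source of both energies and geometries is OrbMol v2, which is a neural network potential.

The step carries a -5.9 kcal/mol reaction energy between the separated, relaxed molecules of both sides. The climb to the transition state comes out as a 14.8 kcal/mol barrier. The blind forecast of 11.0 kcal/mol for the barrier turned out 3.8 kcal/mol too low. The path was followed from a single starting conformer.

Around C8 the computation returns a C2-C8 length of 1.39 Å at the path's reactant end and C6-C8 at 1.39 Å at the start of the path. Next come C2-C8 at 1.42 Å in the transition structure and C6-C8 at 1.42 Å at the saddle point. Next again come C2-C8 at 1.51 Å at the end of the path and C6-C8 at 1.51 Å at the product end of the path. For the bond to C3, the optimised geometries have C8-C3 measuring 1.54 Å at the path's product end and C8-C3 at 2.19 Å at the saddle. The guess of 2.35 Å for C8-C3 proved 0.16 Å too long. The potential stands in for ωB97M-V/def2-TZVPD. To agree with DFT on like steps, the energy of the separated reactants was raised by four tenths of a kcal/mol.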